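What has to happen to the bonds in `CO[B:3](OC)[CH2:1][CH:8]=[CH2:2].[CH2:4]=[O:5]>>CO[B:3](OC)[O:5][CH2:4][CH2:2][CH:8]=[CH2:1]`, and what margin do I keep on a further step of its kind?

Two bonds have to be made, C2-C4 and B3-O5, and one has to be broken, C1-B3. As drawn, from left to right, this step is an allylboration of an aldehyde. Let us take the molecules one at a time. On the left stands `[CH2:2]=[CH:8][CH2:1][B:3](OC)OC`, a boron compound. Its B3 carries two methoxy groups and an allyl chain, attached through the methylene carbon C1. C1 is joined to C8, which has one hydrogen and is double-bonded to the methylene end C2. Beside it stands `[CH2:4]=[O:5]`, formaldehyde: C4 bears two hydrogens and no carbon group, and it is double-bonded to O5. On the right stands one molecule, `[CH2:1]=[CH:8][CH2:2][CH2:4][O:5][B:3](OC)OC`, a borate ester. Its B3 has three oxygens around it, those of the two methoxy groups and O5, and no carbon. O5 is joined to C4, and C4 to C2, in an unbranched chain of four carbons running C4, C2, C8, C1. O5-C4 drops to a single bond, and so does C2-C8. C8-C1 rises to a double bond, with C1 as the methylene end of the chain.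

Each reaction energy is taken between the separate, relaxed molecules of the two sides; both levels are run on one set of geometries, from B3LYP-D3(BJ)/def2-SVP; all energies are electronic energies in the gas phase. This step's reaction energy is -52.4 kcal/mol at M06-2X/def2-TZVP and -49.2 kcal/mol at ωB97M-V/def2-TZVP; the shift is +3.2 kcal/mol. Over 98 counted steps of this class, the median shift is +2.6 kcal/mol and eight of ten fall between +2.1 kcal/mol and +3.1 kcal/mol; this step is among those counted and lies over that span. With a further step of this class in hand, the estimate of the reaction energy at ωB97M-V/def2-TZVP is the value at M06-2X/def2-TZVP plus 2.6 kcal/mol; the margin is 0.5 kcal/mol, as far as that span reaches from the median; the margin tells how well the one level can stand in for the other in this class, not how accurate either is. This step by the rule: -52.4 kcal/mol plus 2.6 kcal/mol comes to -49.8 kcal/mol; the value computed at ωB97M-V/def2-TZVP is -49.2 kcal/mol, a gap of 0.6 kcal/mol, outside the margin.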